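Start with the drawn structures: `N#CCS[C:3]([O:4][CH2:9][CH:2]=[CH2:6])=[S:1]>>N#CCS[C:3](=[O:4])[S:1][CH2:6][CH:2]=[CH2:9]`. C3 carries three heteroatoms: S1 by a double bond, O4 by a single bond, and a second sulfur that bears a methylene and the cyano group. O4 carries the allyl chain: C9 is attached to O4, then comes C2, then the end carbon C6, with the double bond between C2 and C6.

Reading across the arrow, S1-C6 forms and O4-C9 breaks. C3-O4 rises to a double bond and S1-C3 drops to a single bond. In the chain, C9-C2 rises to a double bond and C2-C6 drops to a single bond. The step drawn here, read from left to right, is a concerted [3,3] rearrangement of an O-allylic thiono compound to the S-allylic thiolo compound. At the transition state the reacting atoms form a ring of six atoms, in a boat shape.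

That leaves the questions I care about when planning around a step like this. Does the new sulfur-carbon bond keep pace with the old oxygen-carbon bond as it goes? Where between reactant and product does the transition state lie? What does it cost, and where does the step end?

Take the geometry now. The O4-C9 bond starts with an O4-C9 distance of 1.45 Å at the reactant end of the path, and the S1-C6 bond ends with an S1-C6 distance of 1.85 Å at the product end of the path. The optimised saddle point has 2.71 Å for S1-C6 and 1.94 Å for O4-C9 at the transition state. The charges are IAO charges and the bond orders are of Wiberg's kind, in the IAO basis, at B3LYP-D3(BJ)/def2-SVP. In that structure the two bonds show an S1-C6 bond order of 0.24 at the transition state and an O4-C9 bond order of 0.39. S1-C6 has made 24% of its change in bond order, and O4-C9 has made 55% of its change in bond order. Along the path S1-C6 lags behind O4-C9.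

Around C3 the structure shows a C3-O4 bond order of 1.44 at the transition state and an S1-C3 bond order of 1.42. Along the allyl chain it shows a C9-C2 bond order of 1.34 and a C2-C6 bond order of 1.61.

How far along is the whole change? The two forming and breaking bonds have made 40% of their change in bond order on average, and the transition state is early. The path has a single stage.

Does O4 pick up charge on the way to the transition state? The calculation has O4 with a charge of -0.30 e at the reactant end of the path and O4 with a charge of -0.40 e at the transition state. The same question for the sulfur brings S1 with a charge of -0.15 e at the reactant end of the path and S1 with a charge of -0.16 e at the transition state.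

Now the cost. Barriers are counted from the minimum at the reactant end of the path; unless something else is named they are given in free energy (harmonic, 1 M), in the gas phase, at ωB97M-V/def2-TZVP//B3LYP-D3(BJ)/def2-SVP. For this step the calculation has a barrier above the minimum at the reactant end of the path, in free energy (harmonic, 1 M) at ωB97M-V/def2-TZVP//B3LYP-D3(BJ)/def2-SVP in the gas phase that comes to 25.6 kcal/mol. The step closes with a reaction energy between the minima at the two ends of the path, in free energy (harmonic, 1 M) at ωB97M-V/def2-TZVP//B3LYP-D3(BJ)/def2-SVP in the gas phase that comes to -16.6 kcal/mol.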